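The job in `CCC[C:2]#[N+:6][S-:5].c1csc([CH:8]=[CH2:1])n1>>CCC[C:2]1=[N:6][S:5][C@@H:8](c2nccs2)[CH2:1]1` is to make C2-C1 and S5-C8, and nothing has to be broken outright. C2-C1 forms and S5-C8 forms in the same step, and two drawn multiple bonds each give up one link to make room for them. On the left stands `CCC[C:2]#[N+:6][S-:5]`, a nitrile sulfide: a propyl chain on C2, C2 tied to N6 by a triple bond, and N6 tied to S5 by a single bond. As drawn, N6 carries a plus charge and S5 a minus charge. Read along the chain, this molecule offers two ends, C2 and S5, with N6 in the middle. The other molecule, `[CH2:1]=[CH:8]c1nccs1`, is a vinyl group on a thiazole ring. C1 is the methylene end of the vinyl group, C8 is the carbon that holds the thiazole ring, and C1-C8 is the double bond between them. Which end goes to which? A three-atom unit and a two-carbon unit can pair up in two ways. The drawn product `CCC[C:2]1=[N:6][S:5][C@@H:8](c2nccs2)[CH2:1]1` answers this: S5 is bonded to C8, the carbon bearing the thiazole ring, and C2 is bonded to C1. Count round the new ring: C2, N6, S5, C8, C1 and back to C2, five atoms, with sulfur and nitrogen side by side. C2-N6 is drawn triple on the left and double on the right, and C1-C8 drops to a single bond. N6 and S5 are drawn neutral in the product. C8 is now a stereocentre, with its hydrogen, S5, C1 and the thiazole ring around it, and the product is drawn as one mirror form.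

Each number in a solvent rests on single points at the gas-phase geometries, in electronic energy at B3LYP-D3(BJ)/def2-SVP, and is set against the gas phase; the barrier is counted from the complex of the two partners; up to 0.5 kcal/mol counts as about the same. Closing the ring of `CCC[C:2]1=[N:6][S:5][C@@H:8](c2nccs2)[CH2:1]1` costs, in the calculation, a barrier of 8.0 kcal/mol in the gas phase. In the conductor-like model acetonitrile raises the barrier by 2.1 kcal/mol and toluene raises it by 1.1 kcal/mol. In SMD acetonitrile raises the barrier by 1.8 kcal/mol and toluene raises it by 1.1 kcal/mol. Which of the two continuum models is used, the conductor-like one or SMD, moves the barrier by no more than 0.5 kcal/mol for either solvent. Charges are IAO charges. The labelled atoms are C1, the methylene end of the vinyl group; C8, the vinyl carbon on the thiazole ring; C2, the carbon bearing the propyl chain; N6, the nitrogen beside it; and S5, the sulfur at the end of that chain; at them C2-C1 and S5-C8 form, while C2-N6 goes from triple to double as drawn and C1-C8 drops to a single bond. The labelled atoms bear about as much charge, whatever its sign, at the transition state as at the reactant end of the path. Take 100 steps computed alike whose labelled atoms bear about as much charge, signs aside, at the transition state: acetonitrile in the conductor-like model lowers the barrier in 51 of them, leaves it about the same in 33 and raises it in 16; this step is among the 16 with the higher barrier; in SMD acetonitrile raises this step's barrier.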